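`C1COC([CH2:10]/[CH:7]=[CH:2]\[CH:1]=[CH:3]/[CH:9]=[CH2:11])O1>>C1COC(/[CH:10]=[CH:7]/[CH:2]=[CH:1]\[CH:3]=[CH:9]/[CH3:11])O1`

`C1CC([CH2:10]/[CH:7]=[CH:2]\[CH:1]=[CH:3]/[CH:9]=[CH2:11])C1>>C1CC(/[CH:10]=[CH:7]/[CH:2]=[CH:1]\[CH:3]=[CH:9]/[CH3:11])C1`

The two reactions shown share their class: either one, taken from left to right as drawn, is a [1,7]-sigmatropic hydrogen shift.

Both the 1,3-dioxolan-2-yl member and the cyclobutyl member have the same seven-carbon chain, read in order C10, C7, C2, C1, C3, C9, C11, and the same bond changes along it, so I note those once. Left-hand side of each: an open-chain triene, with C10 a methylene carbon carrying H10 and C11 a terminal methylene. Right-hand side of each: again a triene, now with C11 a methyl end carrying H10 and C10 carrying one hydrogen. New bond: H10-C11 forms. Gone: H10-C10 breaks. Along the chain, C10-C7, C2-C1 and C3-C9 each rises to a double bond, while C7-C2, C1-C3 and C9-C11 each drops to a single bond.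

The one changed group is the substituent on C10. In the 1,3-dioxolan-2-yl member it is a five-membered ring of three carbons and two oxygens, joined to C10 through the ring carbon between the oxygens. In the cyclobutyl member it is a four-membered ring of carbons, joined to C10 through one of them. On both sides the group sits directly on C10, an atom whose bonds change, and at the opposite end of the chain from C11.

Either member's reaction energy is a difference between the reactant and the product, each at its lowest located minimum: right-hand side less left-hand side; lower means further towards the negative; at 1.0 kcal/mol or less apart, two reaction energies are too close to call; the four reaction energies are computed at B3LYP-D3(BJ)/def2-SVP for the gas phase; the same structures, optimised at B3LYP-D3(BJ)/def2-SVP, are used for both kinds of energy, and the harmonic frequencies come from that level; in the free energies the temperature is 298.15 K and each molecule is an ideal gas at 1 atm.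

In electronic energy the reaction energy of the 1,3-dioxolan-2-yl member is -0.6 kcal/mol and that of the cyclobutyl member -3.4 kcal/mol, so that the cyclobutyl member lies 2.8 kcal/mol lower.

The 1,3-dioxolan-2-yl member has a reaction energy of -1.3 kcal/mol in free energy, the cyclobutyl member one of -4.0 kcal/mol: the cyclobutyl member is lower in reaction energy by 2.7 kcal/mol.

The cyclobutyl member's reaction energy less the 1,3-dioxolan-2-yl member's equals the energy of an exchange on paper, in which the cyclobutyl member's reaction runs forwards and the 1,3-dioxolan-2-yl member's backwards.

On going from electronic energy to free energy the reaction energy of the 1,3-dioxolan-2-yl member shifts by -0.7 kcal/mol, the one of the cyclobutyl member by -0.6 kcal/mol; that takes the difference from -2.8 kcal/mol to -2.7 kcal/mol: a change of 0.1 kcal/mol.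

The count for this class covers 140 pairs built from 63 reactions: this change of the kind of energy shifts a reaction energy by 0.3 kcal/mol and the difference within a pair by 0.5 kcal/mol, median sizes; in eight pairs out of ten the difference changes by at most 0.8 kcal/mol; a lower member can be named in electronic energy in 90 pairs: in free energy the same member is lower in 80, the other in none, and the call is too close in 10; that count includes this pair.

If the pair is a new one of this class, no correction is applied: the difference in electronic energy is taken over in free energy, and eight times out of ten that misses by 0.8 kcal/mol or less; in 80 of the 90 ranked pairs the lower member stays the same; for a single reaction energy the median shift, 0.3 kcal/mol, is not above the 0.5 kcal/mol by which a difference changes; whether the harmonic treatment is right in itself, these counts do not say.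

The rule, applied to this pair, misses by 0.1 kcal/mol, within the 0.8 kcal/mol allowed; and the cyclobutyl member keeps the lower reaction energy from electronic energy to free energy.

How often such an estimate holds was counted on some computed cases of the class; for further cases it may hold less often.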